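`O=[N+]([O-])[C:2]1=[CH:4][CH2:9][S:3](=O)(=O)[CH2:5][CH:10]=[CH:1]1`

In the seven-membered ring of the reactant, the sulfur S3 carries two doubly bonded oxygens and is joined to two methylene carbons, C9 and C5, and a nitro group stands on the ring carbon C2: `O=[N+]([O-])[C:2]1=[CH:4][CH2:9][S:3](=O)(=O)[CH2:5][CH:10]=[CH:1]1>>O=[N+]([O-])/[C:2]([CH:4]=[CH2:9])=[CH:1]/[CH:10]=[CH2:5].O=[S:3]=O`. The step drawn here, read from left to right, is a cheletropic loss of sulfur dioxide from a 2,7-dihydrothiepine 1,1-dioxide to a hexa-1,3,5-triene whose middle double bond is cis along the chain. C9 is bonded to C4, which bears one hydrogen and is doubly bonded to C2. C5 is bonded to C10, which bears one hydrogen and is doubly bonded to C1, and C1 is singly bonded to C2. The nitro group therefore stands two bonds from C9 and three bonds from C5. Two bonds break, C9-S3 and C5-S3, and S3 departs with its two oxygens as `O=S=O`. C9-C4 rises to a double bond, and C10-C5 rises to a double bond. C4-C2 drops to a single bond, C1-C10 drops to a single bond, and C2-C1 rises to a double bond. The open chain `[CH2:5]=[CH:10]/[CH:1]=[C:2](\[CH:4]=[CH2:9])[N+](=O)[O-]` ends in C9 and C5, each now a methylene end of a new double bond. Both barriers count from the reactant at its lowest located minimum, at B3LYP-D3(BJ)/def2-SVP in the gas phase, with geometries and harmonic frequencies of that level; in this class one molecule passes through the saddle point. The zero-point energy is the vibrational energy left at absolute zero; the saddle point's share less the starting point's is added to the electronic barrier. A correction of -2.8 kcal/mol leads from this step's barrier of 19.8 kcal/mol in electronic energy to 17.0 kcal/mol with zero-point energy. -2.7 kcal/mol is the median correction over 109 of the class's steps, and -3.0 kcal/mol to -2.5 kcal/mol holds four in five of them; the step told here lies inside that range. To estimate a further step of this class, take 2.7 kcal/mol off its electronic barrier and expect to be within 0.3 kcal/mol, as for at least four in five counted steps. Applied here the rule yields 17.1 kcal/mol, the calculation 17.0 kcal/mol; that leaves 0.1 kcal/mol, which is inside the margin. On the same geometries the more reliable ωB97M-V/def2-TZVP gives this step an electronic barrier of 36.6 kcal/mol.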